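A: In `CC(C)[S@:2]([S:5][CH3:9])=[O:7]>>[CH2:9]=[S:5].CC(C)[S:2][OH:7]`, H9-O7 has to form, while H9-C9 and S5-S2 have to break.

B: Where do those atoms stand in the reactant?

A: H9 is on the methyl carbon C9, C9 is bonded to S5, S5 is bonded to S2, and O7 is the oxygen on S2. So H9 ends on O7 and S5-S2 is lost. C9-S5 rises to a double bond, and S2-O7 drops to a single bond.

A: The step drawn here, read from left to right, is a syn elimination of a thiosulfinate over five centres, giving a thiocarbonyl compound and a sulfenic acid.

B: What do the reacting atoms form at the saddle point, and where does its geometry come from?

A: At the saddle point H9, O7, S2, S5 and C9 form a ring of five atoms. That saddle point and the minima on both sides were optimised at B3LYP-D3(BJ)/def2-SVP. Each other level here is a single point on those geometries.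

B: Two questions, then. How high is the barrier at the level of the geometry, and how far does the number differ from level to level?

A: For the energies, unless something else is named, an energy here is an electronic energy at B3LYP-D3(BJ)/def2-SVP in the gas phase and a barrier is counted from the reactant at its lowest located minimum. The calculation gives a barrier that comes to 17.9 kcal/mol above the reactant at its lowest located minimum, in electronic energy at B3LYP-D3(BJ)/def2-SVP in the gas phase. For the whole step there is a 23.3 kcal/mol reaction energy between the separate, relaxed molecules of the two sides, in electronic energy at B3LYP-D3(BJ)/def2-SVP in the gas phase.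

B: What does M06-2X/6-31G(d) give on those structures?

A: On those geometries it yields a barrier that comes to 22.5 kcal/mol above the reactant at its lowest located minimum, in electronic energy at M06-2X/6-31G(d)//B3LYP-D3(BJ)/def2-SVP in the gas phase. The whole step comes with a 20.9 kcal/mol reaction energy between the separate, relaxed molecules of the two sides, in electronic energy at M06-2X/6-31G(d)//B3LYP-D3(BJ)/def2-SVP in the gas phase.

B: Which way is the shift, and by how much?

A: Set against B3LYP-D3(BJ)/def2-SVP, M06-2X/6-31G(d)//B3LYP-D3(BJ)/def2-SVP raises the barrier, counted from the reactant at its lowest located minimum, by 4.6 kcal/mol; both barriers are in electronic energy in the gas phase.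

B: Next come PBE0-D3(BJ)/def2-SVP and PBE0-D3(BJ)/def2-TZVP: one name, two basis sets. What does the first of these give?

A: On the same geometries it has a barrier that comes to 18.5 kcal/mol above the reactant at its lowest located minimum, in electronic energy at PBE0-D3(BJ)/def2-SVP//B3LYP-D3(BJ)/def2-SVP in the gas phase. Its value for the whole step is a 26.5 kcal/mol reaction energy between the separate, relaxed molecules of the two sides, in electronic energy at PBE0-D3(BJ)/def2-SVP//B3LYP-D3(BJ)/def2-SVP in the gas phase. Set against B3LYP-D3(BJ)/def2-SVP, PBE0-D3(BJ)/def2-SVP//B3LYP-D3(BJ)/def2-SVP moves the barrier, counted from the reactant at its lowest located minimum, by 0.6 kcal/mol: the two values count as about the same; both barriers are in electronic energy in the gas phase.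

B: And the second basis set?

A: There the calculation has a barrier that comes to 25.9 kcal/mol above the reactant at its lowest located minimum, in electronic energy at PBE0-D3(BJ)/def2-TZVP//B3LYP-D3(BJ)/def2-SVP in the gas phase. The step carries a 34.1 kcal/mol reaction energy between the separate, relaxed molecules of the two sides, in electronic energy at PBE0-D3(BJ)/def2-TZVP//B3LYP-D3(BJ)/def2-SVP in the gas phase. Set against B3LYP-D3(BJ)/def2-SVP, PBE0-D3(BJ)/def2-TZVP//B3LYP-D3(BJ)/def2-SVP raises the barrier, counted from the reactant at its lowest located minimum, by 8.0 kcal/mol; both barriers are in electronic energy in the gas phase.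

B: That leaves ωB97M-V/def2-TZVP and ωB97X-D/6-311+G(d,p). Take them one at a time. What stands at the first?

A: On those geometries it comes out with a barrier that comes to 28.2 kcal/mol above the reactant at its lowest located minimum, in electronic energy at ωB97M-V/def2-TZVP//B3LYP-D3(BJ)/def2-SVP in the gas phase. For the whole step it has a 26.6 kcal/mol reaction energy between the separate, relaxed molecules of the two sides, in electronic energy at ωB97M-V/def2-TZVP//B3LYP-D3(BJ)/def2-SVP in the gas phase. Set against B3LYP-D3(BJ)/def2-SVP, ωB97M-V/def2-TZVP//B3LYP-D3(BJ)/def2-SVP raises the barrier, counted from the reactant at its lowest located minimum, by 10.3 kcal/mol; both barriers are in electronic energy in the gas phase.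

B: And at the last one?

A: This one has a barrier that comes to 23.6 kcal/mol above the reactant at its lowest located minimum, in electronic energy at ωB97X-D/6-311+G(d,p)//B3LYP-D3(BJ)/def2-SVP in the gas phase. The step comes with an 18.2 kcal/mol reaction energy between the separate, relaxed molecules of the two sides, in electronic energy at ωB97X-D/6-311+G(d,p)//B3LYP-D3(BJ)/def2-SVP in the gas phase. Set against B3LYP-D3(BJ)/def2-SVP, ωB97X-D/6-311+G(d,p)//B3LYP-D3(BJ)/def2-SVP raises the barrier, counted from the reactant at its lowest located minimum, by 5.7 kcal/mol; both barriers are in electronic energy in the gas phase.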